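Question: for the ring opening of `C[C@H]1N[C@H]1C=O` to `CCN[C+]=C[O-]`, follow the changing bonds along the reaction path and say where the transition state lies and what the barrier is.

Answer. The reactant is a three-membered ring made of two carbon atoms and one nitrogen atom. With labels it is written `C[C@H:8]1[NH:9][C@H:7]1C=O`. C8 carries a methyl group and one hydrogen atom. C7 carries the aldehyde group and the hydrogen atom H7. N9 carries one hydrogen atom and is bonded to both ring carbons. The product, written with labels as `C[CH2:8][NH:9][C+:7]=C[O-]`, is an open chain. In it C8 has become the methylene carbon of an ethyl group on N9, and C7 has no hydrogen atom left; it is drawn with a positive formal charge and a double bond to the former aldehyde carbon, whose oxygen atom is now drawn singly bonded, with a negative formal charge.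

Reading the two drawings against each other gives the bonds that change. The ring bond C8-C7 breaks. The bond C7-H7 breaks. The bond C8-H7 forms, so H7 moves from one ring carbon to its neighbour. N9 stays bonded to both carbon atoms throughout. The atoms C7, C8 and H7 make up a ring of three at the transition state.

Three questions are open. Do these bonds change in one go or in separate phases? Where on the path does the transition state lie? How high is the barrier?

Two conventions are needed for what comes next. For the bonds, by bond order is meant the Wiberg bond order in the IAO basis. For the energies, the level is B3LYP-D3(BJ)/def2-SVP in the gas phase and the energies are given in electronic energy, unless something else is named; a barrier is counted from the minimum at the reactant end of the path.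

On the course of the bond changes, along the path the bonds change in one stage. The individual bonds can each be located on that stretch: C7-H7 reaches half of its change at 41% of the stretch of the path in which the bonds change, and C8-H7 reaches half of its change at 46% of that stretch. For the ring bond, C8-C7 reaches half of its change at 47% of that stretch.

Now the walk along the path, starting on the reactant side. The things to look at are the distance of H7 from each of its two carbon partners and the length of the ring bond: at 24% of the stretch of the path in which the bonds change the electronic energy at B3LYP-D3(BJ)/def2-SVP in the gas phase is 49.4 kcal/mol above the minimum at the reactant end of the path, with C8-H7 at 1.60 Å (bond order 0.12), C7-H7 at 1.15 Å (0.75), C8-C7 at 1.72 Å (0.72).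

The next question is where the top of the path lies. According to the calculation, the transition state lies at 55% of the stretch of the path in which the bonds change. As for its character, judged by how far the bond changes have come, the transition state is late.

The height of that point is the barrier. The path itself shows a barrier in electronic energy above the minimum at the reactant end of the path at B3LYP-D3(BJ)/def2-SVP in the gas phase that comes to 66.4 kcal/mol. A single-point energy on the same geometries yields a barrier in electronic energy above the minimum at the reactant end of the path at ωB97M-V/def2-TZVP//B3LYP-D3(BJ)/def2-SVP in the gas phase that comes to 66.0 kcal/mol.

Beyond the top, on the product side, the same three distances are to be inspected once again, with H7 and its two carbon partners and the opened ring in view: at 74% of the stretch of the path in which the bonds change the electronic energy at B3LYP-D3(BJ)/def2-SVP in the gas phase is 64.2 kcal/mol above the minimum at the reactant end of the path, with C8-H7 at 1.14 Å (bond order 0.80), C7-H7 at 1.75 Å (0.09), C8-C7 at 1.92 Å (0.26).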